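`FC(F)(F)[C:2]#[N+:8][O-:3].C1CC1[C:6]#[CH:7]>>FC(F)(F)[c:2]1[n:8][o:3][cH:7][c:6]1C1CC1`

`Fc1ccc([C:2]#[N+:8][O-:3])cc1.C1CC1[C:6]#[CH:7]>>Fc1ccc(-[c:2]2[n:8][o:3][cH:7][c:6]2C2CC2)cc1`

Each of the two reactions drawn here, read from left to right, is a 1,3-dipolar cycloaddition of a nitrile oxide to an alkyne.

What stays the same in both: the alkyne, with a cyclopropyl ring on C6, a hydrogen on the terminal C7, and C6-C7 drawn as a triple bond. The reacting unit of the nitrile oxide is also shared: C2 is triple-bonded to N8, N8 carries the formal plus charge and is bonded to O3, and O3 carries the formal minus charge. Two bonds form, with the same labels in both reactions: C2-C6 and O3-C7. C2 pairs with the carbon bearing the cyclopropyl ring, and O3 pairs with the terminal carbon. As drawn, no bond breaks. C2-N8 is triple in the nitrile oxide and a ring bond in the product; C6-C7 is triple in the alkyne and a ring bond in the product.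

The one group that changes sits on C2. In the trifluoromethyl member, C2 carries a carbon with three fluorines on it. In the 4-fluorophenyl member, C2 carries a benzene ring, joined through one ring carbon, with fluorine at the para position. Either way, the group stands directly on an atom that gains a bond.

Each product is an isoxazole, a five-membered ring running C2, N8, O3, C7, C6 and closing back on C2. The cyclopropyl ring stands on C6, the hydrogen on C7, and the varied group on C2.

No lower barrier is named where the two lie within 1.0 kcal/mol; the geometries come from B3LYP-D3(BJ)/def2-SVP for both levels; the numbers compared are electronic energies in the gas phase; for either member a barrier is the height above the separated molecules. The trifluoromethyl member's barrier stands at 9.0 kcal/mol and the 4-fluorophenyl member's at 11.8 kcal/mol at B3LYP-D3(BJ)/def2-SVP: the trifluoromethyl member has the lower barrier, by 2.8 kcal/mol. The trifluoromethyl member comes to a barrier of 13.7 kcal/mol at ωB97M-V/def2-TZVP, the 4-fluorophenyl member to one of 15.6 kcal/mol: the two lie 1.9 kcal/mol apart, and the trifluoromethyl member has the lower barrier. With the change of level the trifluoromethyl member's barrier moves by +4.7 kcal/mol and the 4-fluorophenyl member's by +3.8 kcal/mol; the 4-fluorophenyl member's barrier less the trifluoromethyl member's makes a gap of +2.8 kcal/mol before the change and of +1.9 kcal/mol after, a move of 0.9 kcal/mol. Taking the counted pairs of the class together, 342 pairs of 234 reactions, 4.2 kcal/mol is the median size of a barrier's move and 0.3 kcal/mol that of a gap's; eight of ten gaps move by 0.9 kcal/mol or less; of the 180 pairs with a called gap at B3LYP-D3(BJ)/def2-SVP the order is the same at ωB97M-V/def2-TZVP for 155, the other way round for none and too close to call for 25; this pair is one of those counted. Should a further pair of this class come up, the estimate of the gap at ωB97M-V/def2-TZVP is the gap at B3LYP-D3(BJ)/def2-SVP, to within 0.9 kcal/mol in eight cases of ten; a single barrier is another matter: its median move, 4.2 kcal/mol, is at least twice the gap's, 0.3 kcal/mol; these numbers are on the change of level alone, not on how true either level is. The gap of this pair moves by 0.9 kcal/mol, which lies within the 0.9 kcal/mol that covers eight cases of ten; and the order stands: the lower barrier is the trifluoromethyl member's at B3LYP-D3(BJ)/def2-SVP and at ωB97M-V/def2-TZVP.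

How often such an estimate holds was counted on some computed cases of the class; for further cases it may hold less often.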